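A: Start with the drawing: `FC(F)(F)c1cccc([C:3]2=[CH:4][CH2:6][S:2][CH:5]=[CH:7]2)c1>>FC(F)(F)c1cccc(/[C:3]([CH:4]=[CH2:6])=[CH:7]/[CH:5]=[S:2])c1`. The reactant contains a six-membered ring with one sulfur atom. The aryl group with the trifluoromethyl group sits on C3, and hydrogen is the only substituent on C4, C5, C6 and C7.

B: And C6?

A: It is the saturated ring carbon, a methylene between C4 and S2.

B: Which bond goes?

A: S2-C6 breaks. As drawn, C6-C4 rises to a double bond, C3-C7 rises to a double bond and S2-C5 rises to a double bond. C4-C3 drops to a single bond, and C7-C5 drops to a single bond. The step drawn here, read from left to right, is a six-electron ring opening of a 2H-thiopyran, in which the bond from sulfur to the saturated ring carbon breaks, to an open-chain thiocarbonyl compound with a cis middle double bond.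

B: What would one expect from the structures alone?

A: The forecaster argued that sulfur was the more important factor. It reasoned that the carbon-sulfur single bond was relatively weak and would lower the barrier. It also expected the new carbon-sulfur double bond to be weak. The forecaster judged that a new conjugated diene would not make up for that weak double bond. The forecaster concluded that the ring opening would be uphill.

B: Before any value, what do we mean by energy and barrier?

A: Unless something else is named, an energy here is an electronic energy at ωB97M-V/def2-TZVP on geometries from B3LYP-D3(BJ)/def2-SVP in the gas phase and a barrier is counted from the reactant at its lowest located minimum.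

B: So how high is the saddle point?

A: The calculation places it at a barrier of 31.1 kcal/mol at ωB97M-V/def2-TZVP//B3LYP-D3(BJ)/def2-SVP in the gas phase, in electronic energy, above the reactant at its lowest located minimum. The blind forecast of 31.0 kcal/mol for the barrier in electronic energy above the reactant at its lowest located minimum at ωB97M-V/def2-TZVP//B3LYP-D3(BJ)/def2-SVP in the gas phase lies 0.1 kcal/mol under the calculated value and counts as a hit.

B: Now bring in the vibrations.

A: Zero-point energy comes in with a barrier of 29.8 kcal/mol at ωB97M-V/def2-TZVP//B3LYP-D3(BJ)/def2-SVP in the gas phase, in electronic energy with zero-point energy, above the reactant at its lowest located minimum.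

B: What is the enthalpy of activation, strictly?

A: It is the difference in heat content between the saddle point and the reactant, with the vibrational and thermal terms counted in. Here the saddle point stands at a barrier of 29.8 kcal/mol at ωB97M-V/def2-TZVP//B3LYP-D3(BJ)/def2-SVP in the gas phase, in enthalpy, above the reactant at its lowest located minimum.

B: And free energy?

A: The harmonic treatment yields a barrier of 29.3 kcal/mol at ωB97M-V/def2-TZVP//B3LYP-D3(BJ)/def2-SVP in the gas phase, in free energy (harmonic, 1 atm), above the reactant at its lowest located minimum.

B: What about the low modes?

A: Grimme's treatment yields a barrier of 29.5 kcal/mol at ωB97M-V/def2-TZVP//B3LYP-D3(BJ)/def2-SVP in the gas phase, in free energy (low modes after Grimme, 1 atm), above the reactant at its lowest located minimum.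

B: And the standard state?

A: The two values for that state are a barrier of 29.3 kcal/mol at ωB97M-V/def2-TZVP//B3LYP-D3(BJ)/def2-SVP in the gas phase, in free energy (harmonic, 1 M), above the reactant at its lowest located minimum and a barrier of 29.5 kcal/mol at ωB97M-V/def2-TZVP//B3LYP-D3(BJ)/def2-SVP in the gas phase, in free energy (low modes after Grimme, 1 M), above the reactant at its lowest located minimum.

B: Is there another place to start the count?

A: The minimum at the reactant end of the path is a starting point of its own, and the calculation has a barrier of 31.1 kcal/mol at ωB97M-V/def2-TZVP//B3LYP-D3(BJ)/def2-SVP in the gas phase, in electronic energy, above the minimum at the reactant end of the path.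

B: Where does the step lead?

A: The step has a 21.4 kcal/mol reaction energy at B3LYP-D3(BJ)/def2-SVP in the gas phase, in electronic energy, between the minima at the two ends of the path. It has a 27.0 kcal/mol reaction energy at ωB97M-V/def2-TZVP//B3LYP-D3(BJ)/def2-SVP in the gas phase, in electronic energy, between the minima at the two ends of the path. It also has a 20.0 kcal/mol reaction energy at ωB97M-V/def2-TZVP//B3LYP-D3(BJ)/def2-SVP in the gas phase, in electronic energy, between the reactant and the product, each at its lowest located minimum. The blind forecast of 12.0 kcal/mol for the reaction energy in electronic energy between the reactant and the product, each at its lowest located minimum at ωB97M-V/def2-TZVP//B3LYP-D3(BJ)/def2-SVP in the gas phase lies 8.0 kcal/mol under the calculated value.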